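In `C[N+:4](C)([CH2-:2])[CH2:6][C@@H:3](C)C1CC1>>C[N:4](C)[CH3:2].C[C:3](C1CC1)=[CH2:6]`, which bonds change, and in what order do they do it?

Start with the bonds themselves. H3-C2 forms, while H3-C3 and C6-N4 break. As drawn, from left to right, this step is an alpha',beta elimination of a free ammonium ylide over five centres, the ylide carbon taking the beta hydrogen, giving an alkene and a tertiary amine. Now look at what surrounds those atoms. C2 is the negatively charged methylene end on the positively charged nitrogen N4, and N4 also bears two methyl groups. C6 is the methylene that joins N4 to C3. C3 carries H3, a methyl group and a cyclopropyl ring. So H3 has to travel from C3 to C2, and C3-C6 rises to a double bond in the alkene.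

Two questions are open. Does H3 move while C6-N4 is intact, or does C6-N4 stretch ahead of it? And where between reactant and product does the transition state lie?

By bond order is meant the Wiberg bond order in the IAO basis, by charge the IAO charge, at B3LYP-D3(BJ)/def2-SVP. The optimised saddle point, with a single imaginary frequency of 239i cm-1, shows H3-C2 at 2.19 Å and H3-C3 at 1.12 Å and C6-N4 at 1.88 Å at the transition state. The reactant has an H3-C3 distance of 1.10 Å at the reactant end of the path and a C6-N4 distance of 1.53 Å.

How far has each bond come? C6-N4 stands at 36% of its change in bond order at the transition state, while H3-C2 stands at 7% of its change in bond order, and H3-C3 stands at 7% of its change in bond order. Along the path C6-N4 changes before H3-C2, and along the path C6-N4 changes before H3-C3. Along the path H3-C3 and H3-C2 change together. Which motion carries the system across the saddle point? In the calculation, of the stretching of the three forming and breaking bonds in the imaginary mode, C6-N4 makes up 87%.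

Where does the charge go as C6-N4 stretches? C6 carries -0.14 e on C6 at the reactant end of the path and -0.26 e on C6 at the transition state. C2 carries -0.68 e on C2 at the reactant end of the path and -0.54 e on C2 at the transition state.

As for the position of the saddle point, the transition state is early, and the three forming and breaking bonds have made 17% of their change in bond order on average at the transition state. The path has a single stage.

How high is the climb, then? Unless something else is named, barriers are counted from the reactant at its lowest located minimum and given in electronic energy, in the gas phase, at ωB97M-V/def2-TZVP//B3LYP-D3(BJ)/def2-SVP. For this step the calculation gives a barrier of 14.6 kcal/mol at ωB97M-V/def2-TZVP//B3LYP-D3(BJ)/def2-SVP in the gas phase, in electronic energy, above the reactant at its lowest located minimum. And where does the step end? The amine and the alkene close the path with a -39.2 kcal/mol reaction energy at ωB97M-V/def2-TZVP//B3LYP-D3(BJ)/def2-SVP in the gas phase, in electronic energy, between the separate, relaxed molecules of the two sides.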